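The forecaster thought of an acyl shift on seeing `C/[N:6]=[N+:9](/[O-:7])[C:4](C)=O` beside `C/[N:6]=[N:9]/[O:7][C:4](C)=O`. As drawn, the acetyl carbon C4 sits on N9, which carries the formal positive charge, and O7 next to it carries the negative one. In the product C4 sits on O7 and the formal charges are gone.

What would the saddle point look like? The forecaster pictured C4 bridging N9 and O7 in a small ring. It reasoned that the negatively charged oxygen would attack the carbonyl carbon as a nucleophile. It reasoned that N9 would recover a lone pair as its bond to the carbon weakens. The two partner atoms are bonded to each other, so the forecaster expected a bridge close to symmetric. Both contacts of the carbon should then be stretched to about the same degree, with the forming one expected to be slightly the longer. The forecaster judged such a balanced bridge to be central. How high would the climb be? The forecaster argued that the small ring angle at the carbon would cost energy, and that the carbonyl group would give up its conjugation with the azoxy nitrogen. The forecaster concluded that the migration would not be cheap.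

What has to be known before anything else is the geometry. In the calculation the reacting atoms form a ring of three atoms at the transition state, and the path runs in one stage. The bond that breaks starts from a C4-N9 distance of 1.54 Å at the reactant end of the path, and the optimised saddle point has a C4-N9 distance of 1.74 Å at the transition state. On this length, the forecast of 1.85 Å for C4-N9 came out 0.11 Å too long, which counts as a hit. The new contact is the next thing to ask about: the same structure shows a C4-O7 distance of 1.81 Å, on its way to a C4-O7 distance of 1.38 Å at the product end of the path. The blind forecast of 1.90 Å for C4-O7 at the transition state came out 0.09 Å too long, which counts as a hit.

Distances alone do not tell how much bonding has been exchanged. A convention is needed for that: charges are IAO charges and bond orders are Wiberg bond orders in the IAO basis, at B3LYP-D3(BJ)/def2-SVP. By this count C4-N9 stands at 41% of its change in bond order at the transition state, and C4-O7 stands at 34% of its change in bond order. On average the two forming and breaking bonds stand at 37% of their change in bond order, and along the path C4-N9 and C4-O7 change together. Where on the path does that place the saddle point? The blind forecast that the transition state would be central does not hold: the saddle point is early.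

What remains is the energy, and here too the terms come before the number: energies are given in electronic energy at ωB97M-V/def2-TZVP//B3LYP-D3(BJ)/def2-SVP in the gas phase, unless something else is named, and a barrier is counted from the minimum at the reactant end of the path. The step ends with a reaction energy of -24.0 kcal/mol in electronic energy between the minima at the two ends of the path at ωB97M-V/def2-TZVP//B3LYP-D3(BJ)/def2-SVP in the gas phase. The climb to the three-membered bridge comes out as a barrier of 19.2 kcal/mol in electronic energy above the minimum at the reactant end of the path at ωB97M-V/def2-TZVP//B3LYP-D3(BJ)/def2-SVP in the gas phase. Against that value, the blind forecast of 26.0 kcal/mol for the barrier in electronic energy above the minimum at the reactant end of the path at ωB97M-V/def2-TZVP//B3LYP-D3(BJ)/def2-SVP in the gas phase came out 6.8 kcal/mol too high.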